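How high is the barrier of the step below, and which number does the word barrier stand for when one saddle point can be quoted in several kinds of energy? The reactant `C[C:4]1=[CH:13][CH:10]=[C:6](c2ccco2)[CH2:11][CH2:1]1` is a six-membered carbon ring. A methyl group sits on C4 and a furan ring on C6. The two ring double bonds are C4-C13 and C10-C6, with C13-C10 between them. C11 stands next to C6 and carries H11; C1 stands next to C4 and carries H1, and C11-C1 is drawn as a single bond. The partner `[CH:2]#[CH:9]` has a triple bond between C2 and C9, each with one hydrogen.

The reaction as drawn is `C[C:4]1=[CH:13][CH:10]=[C:6](c2ccco2)[CH2:11][CH2:1]1.[CH:2]#[CH:9]>>C[c:4]1[cH:13][cH:10][c:6](-c2ccco2)[cH:11][cH:1]1.[CH2:2]=[CH2:9]`.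

The step drawn here, read from left to right, is a transfer of two hydrogens from a cyclohexadiene to an alkyne, drawn as one step.

H11 leaves C11 and ends on C2, while H1 leaves C1 and ends on C9. Two bonds form, H11-C2 and H1-C9, and two break, H11-C11 and C1-H1. The carbon ring ends as a benzene ring that still bears its methyl and furan groups, and the triple bond C2-C9 becomes a double bond.

Three questions are open. How high does the saddle point stand? How does that figure move from one kind of energy to the next? How much energy lies between the two ends of the path?

For the numbers that come now, unless something else is named, an energy here is an electronic energy at ωB97M-V/def2-TZVP on geometries from B3LYP-D3(BJ)/def2-SVP in the gas phase and a barrier is counted from the separated molecules. The calculation assigns this step a 34.4 kcal/mol barrier in electronic energy above the separated molecules at ωB97M-V/def2-TZVP//B3LYP-D3(BJ)/def2-SVP in the gas phase.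

Zero-point energy is the vibrational energy that a molecule keeps even in its lowest vibrational state. With this term included, the saddle point carries a 31.6 kcal/mol barrier in electronic energy with zero-point energy above the separated molecules at ωB97M-V/def2-TZVP//B3LYP-D3(BJ)/def2-SVP in the gas phase. Enthalpy is the next kind of energy, and here the step has a 30.8 kcal/mol barrier in enthalpy above the separated molecules at ωB97M-V/def2-TZVP//B3LYP-D3(BJ)/def2-SVP in the gas phase.

Free energy comes next, starting from harmonic vibrations, which give a 41.2 kcal/mol barrier in free energy (harmonic, 1 atm) above the separated molecules at ωB97M-V/def2-TZVP//B3LYP-D3(BJ)/def2-SVP in the gas phase. The treatment of the low modes is the next choice, and it leads to a 41.7 kcal/mol barrier in free energy (low modes after Grimme, 1 atm) above the separated molecules at ωB97M-V/def2-TZVP//B3LYP-D3(BJ)/def2-SVP in the gas phase.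

The standard state is the last choice. With harmonic vibrations, the same saddle point has a 39.3 kcal/mol barrier in free energy (harmonic, 1 M) above the separated molecules at ωB97M-V/def2-TZVP//B3LYP-D3(BJ)/def2-SVP in the gas phase. With the low modes treated after Grimme, it has a 39.8 kcal/mol barrier in free energy (low modes after Grimme, 1 M) above the separated molecules at ωB97M-V/def2-TZVP//B3LYP-D3(BJ)/def2-SVP in the gas phase.

Where does the step lead? The path has a reaction energy of -52.0 kcal/mol in electronic energy between the minima at the two ends of the path at B3LYP-D3(BJ)/def2-SVP in the gas phase. It also has a reaction energy of -48.3 kcal/mol in electronic energy between the minima at the two ends of the path at ωB97M-V/def2-TZVP//B3LYP-D3(BJ)/def2-SVP in the gas phase.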